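`O[CH:4]([OH:7])[CH3:6].O=[C:10]=[NH:3]`

In step 1 C6-C10 and H7-N3 form and C4-C6 and O7-H7 break. What that leaves behind can be read off the drawings once it is clear where these atoms sit.

Where do the named atoms sit in the reactants? The reactants are `CC(O)O` and `N=C=O`, with labels `O[CH:4]([OH:7])[CH3:6]` and `[O:11]=[C:10]=[NH:3]`. In the one molecule C4 carries four things: the hydrogen H4, the methyl carbon C6, the oxygen O7 with its hydrogen H7, and a hydroxyl group that has no label. In the other molecule C10 stands in the middle, drawn with a double bond to O11 on one side and a double bond to N3 on the other. N3 carries one hydrogen.

What do the four changes do to these two molecules? The methyl carbon C6 is bonded to C4 in the reactant and to C10 in the product. H7 is bonded to O7 in the reactant and to N3 in the product. C4 and O7 each give up a neighbour, and C4-O7 rises to a double bond. N3 and C10 each take on a new neighbour, and N3-C10 drops to a single bond.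

Which molecules does that give? The products are `O=CO` and `CC(N)=O`, with labels `O[CH:4]=[O:7]` and `[NH2:3][C:10](=[O:11])[CH3:6]`. In the one, C4 keeps H4 and the unlabelled hydroxyl group and has O7 as a carbonyl oxygen. In the other, C10 carries the methyl carbon C6, the carbonyl oxygen O11, and N3, which is now the nitrogen of an amino group with the former H7 as one of its two hydrogens. There is no ring in any of the four molecules.

What shape do the reacting atoms take at the saddle point? They form a ring of six atoms: C4, C6, C10, N3, H7 and O7. Around that ring the optimised structure has 2.14 Å for C6-C10 and 1.29 Å for H7-N3 and 2.08 Å for C4-C6 and 1.18 Å for O7-H7 at the saddle point of step 1.

How much of each bond is there in that picture? Here by bond order is meant the Wiberg bond order in the IAO basis, by charge the IAO charge, at B3LYP-D3(BJ)/def2-SVP on the data set's geometries. The two forming bonds come out with a bond order of 0.35 for C6-C10 at the saddle point of step 1 and a bond order of 0.43 for H7-N3. The two breaking bonds show a bond order of 0.47 for C4-C6 and a bond order of 0.44 for O7-H7. The two bonds that only change their order have a bond order of 1.34 for C4-O7 and a bond order of 1.57 for N3-C10.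

What is a label worth when it is carried into the next step? Which of several like atoms carries a label into the next step is our convention, no finding; otherwise an atom keeps its label throughout.

What changes in the second step? In step 2 C10-H4 and O11-C4 form and C4-H4 breaks. Its reactants are the two molecules just drawn, `O=CO` and `CC(N)=O`.

What does that do to the two molecules? H4 is bonded to C4 in the reactant and to C10 in the product. O11, the carbonyl oxygen on C10, takes C4 as a new neighbour, and C10-O11 drops to a single bond. Two molecules become one.

What is the product? It is `CC(N)OC(=O)O`, with labels `O[C:4]([O:11][CH:10]([NH2:3])[CH3:6])=[O:7]`. O11 is a bridge between C10 and C4. C10 has four single bonds, to the former H4, C6, N3 and O11. C4 has three oxygen neighbours, namely O11, the carbonyl oxygen O7 and the unlabelled hydroxyl group, and it carries no hydrogen. This molecule has no ring either.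

What shape do the reacting atoms take at this saddle point? They form a ring of four atoms: C4, H4, C10 and O11. The computed geometry has 1.58 Å for C10-H4 and 1.54 Å for O11-C4 and 1.30 Å for C4-H4 at the saddle point of step 2. The two forming bonds come with a bond order of 0.28 for C10-H4 and a bond order of 0.68 for O11-C4. The breaking bond and the carbonyl bond of the ring show a bond order of 0.52 for C4-H4 and a bond order of 1.06 for C10-O11.

What has changed between the chain's first structure and its last? From the first structure to the last, by the labels: C6-C10, H7-N3, C10-H4 and O11-C4 are there at the end and were not at the start; C4-C6, O7-H7 and C4-H4 were there at the start and are not at the end.

Are there other steps at hand from any of these sides, and how high do their saddle points stand? That question is put here and left unanswered.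

Now the energies: what they are, whose they are, and how the two entries line up into one profile. What is given here are electronic energies, without zero-point or thermal corrections, at B3LYP-D3/TZVP in the gas phase, and a barrier counts from the side before its step, each molecule optimised on its own. The energies are the RGD1 data set's own, at B3LYP-D3/TZVP; the set tied each saddle point to its reaction by a trained classifier and reports no path followed from any of them at a DFT level; bond orders and charges are ours, at B3LYP-D3(BJ)/def2-SVP on its geometries. No number here says that a molecule would take this road. Each step stands in the data set as an entry of its own, and we have laid them end to end: one entry's product side is the next entry's reactant side, and its energies in the two entries agree within 0.05 kcal/mol. The profile in kcal/mol, heights counted from the starting molecules: step 1, a barrier of 61.7 to a saddle point at 61.7, products at -14.9; step 2, a barrier of 60.8 to a saddle point at 45.9, product at -23.4.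

What remains is what may be read off that profile: the two barriers side by side, where the chain ends, and its heights. On the two barriers: step 1's barrier, 61.7 kcal/mol, is the largest, but step 2's, 60.8 kcal/mol, lies within 3.0 kcal/mol of it: no step of this chain is called the slowest. This chain ends 23.4 kcal/mol below the starting molecules. The largest rise from a point of this chain to a later saddle point is 61.7 kcal/mol, from the starting molecules to the saddle point of step 1. The products of step 1 lie 14.9 kcal/mol below the starting molecules; step 2's barrier is 60.8 kcal/mol; so its saddle point lies 45.9 kcal/mol above the starting molecules. And the highest point of this chain is the saddle point of step 1, 61.7 kcal/mol above the starting molecules.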